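`N/[N:4]=[C:3](O)/[CH:6]=[CH:1]/N`

Four atoms carry every change of this step: C1, C6, C3 and N4, and at the saddle point the reacting atoms form a ring of four atoms. The open-chain reactant `N/[N:4]=[C:3](O)/[CH:6]=[CH:1]/N` has an amino group on C1, a hydroxyl group on C3 and an amino group on N4. The chain runs from C1 through C6 and C3 to N4, so the two ends of the chain are the atoms that must meet. In the product `N[N:4]1[C:3](O)=[CH:6][CH:1]1N` they are joined. C1-N4 forms as the one new bond. C6-C1 drops to a single bond, C3-C6 rises to a double bond, and C3-N4 drops to a single bond. No bond breaks, and the three substituents stay on their atoms throughout.

The saddle point and the minima on both sides of it were optimised at B3LYP-D3(BJ)/def2-SVP in the gas phase. Every other level enters as a single point on those structures. How high is the climb to the saddle point, and how far does that number move when the level changes? What does the reaction energy do under the same change of level? A convention comes before any energy: barriers are counted from the minimum at the reactant end of the path; unless something else is named they are given in electronic energy, in the gas phase, at B3LYP-D3(BJ)/def2-SVP.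

The shifts come in the order of the levels' names. With the same basis set, going from B3LYP-D3(BJ)/def2-SVP to B3LYP/def2-SVP//B3LYP-D3(BJ)/def2-SVP, in electronic energy in the gas phase, moves the barrier, counted from the minimum at the reactant end of the path, by 0.4 kcal/mol, which counts as about the same. For the next level, going from B3LYP-D3(BJ)/def2-SVP to M06-2X/def2-TZVP//B3LYP-D3(BJ)/def2-SVP, in electronic energy in the gas phase, moves the barrier, counted from the minimum at the reactant end of the path, by 0.2 kcal/mol, which counts as about the same. For the remaining level, going from B3LYP-D3(BJ)/def2-SVP to ωB97M-V/def2-TZVP//B3LYP-D3(BJ)/def2-SVP, in electronic energy in the gas phase, moves the barrier, counted from the minimum at the reactant end of the path, by 0.8 kcal/mol, which counts as about the same.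

The barriers themselves can now be set side by side in that same order: with the saddle point and the minima on both sides kept as optimised at B3LYP-D3(BJ)/def2-SVP, the barrier in electronic energy above the minimum at the reactant end of the path in the gas phase comes to 37.9 kcal/mol at B3LYP-D3(BJ)/def2-SVP, 38.3 kcal/mol at B3LYP/def2-SVP, 37.7 kcal/mol at M06-2X/def2-TZVP and 37.1 kcal/mol at ωB97M-V/def2-TZVP.

The reaction energies belong to the same two minima. At the geometry's own level the ring closure has a 31.9 kcal/mol reaction energy in electronic energy between the minima at the two ends of the path at B3LYP-D3(BJ)/def2-SVP in the gas phase. The single points then yield a 32.5 kcal/mol reaction energy in electronic energy between the minima at the two ends of the path at B3LYP/def2-SVP//B3LYP-D3(BJ)/def2-SVP in the gas phase. Next comes a 27.8 kcal/mol reaction energy in electronic energy between the minima at the two ends of the path at M06-2X/def2-TZVP//B3LYP-D3(BJ)/def2-SVP in the gas phase. The series closes with a 27.5 kcal/mol reaction energy in electronic energy between the minima at the two ends of the path at ωB97M-V/def2-TZVP//B3LYP-D3(BJ)/def2-SVP in the gas phase.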